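The forecaster thought of a skeletal rearrangement on seeing `C/[N:3]=[CH:7]/[C:4](=O)[CH3:2]>>C[N:3]1[C:4](=O)[CH:7]1[CH3:2]`.

What does the drawing demand? In the reactant the methyl carbon C2 is bonded to the carbonyl carbon C4, C4 is bonded to C7, and C7 carries the double bond to N3, which bears the other methyl group. In the product N3, C4 and C7 make a three-membered ring, C4 keeps its oxygen, and C2 is bonded to C7. Reading the two sides against each other, C2-C4 breaks, C2-C7 forms, C4-N3 forms, and C7-N3 drops to a single bond.

What would such a move cost? The forecaster pictured C2 shifting from C4 to C7 as N3 swung round to capture C4. It argued that a methyl group would be a poor migrating group. It reasoned that C2 would have to hover between two partly made carbon-carbon bonds. The forecaster assumed that N3 would have to bend toward C4 at the same moment. It expected the reactant to enjoy conjugation between the imine and the ketone. It expected the product to have its nitrogen forced out of conjugation with the carbonyl. The forecaster concluded that nothing in the substituents would make the step easy. The barrier should be that of a methyl shift coupled to closure of the three-membered ring.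

What should the transition state look like? The forecaster reasoned that the step would be strongly uphill. It concluded that the transition state would be late and product-like. The ring should be largely closed at that point. The migrating methyl should stand closer to C7 than to C4. The forming C2-C7 bond should be somewhat shorter than the breaking C2-C4 bond.

How high is the climb? Unless something else is named, an energy here is an electronic energy at ωB97M-V/def2-TZVP on geometries from B3LYP-D3(BJ)/def2-SVP in the gas phase, and a barrier is counted from the minimum at the reactant end of the path. Between the two structures the calculation places a reaction energy in electronic energy between the minima at the two ends of the path at ωB97M-V/def2-TZVP//B3LYP-D3(BJ)/def2-SVP in the gas phase that comes to 13.4 kcal/mol. The climb itself comes out as a barrier of 80.1 kcal/mol in electronic energy above the minimum at the reactant end of the path at ωB97M-V/def2-TZVP//B3LYP-D3(BJ)/def2-SVP in the gas phase. The blind forecast of 68.0 kcal/mol for the barrier in electronic energy above the minimum at the reactant end of the path at ωB97M-V/def2-TZVP//B3LYP-D3(BJ)/def2-SVP in the gas phase lies 12.1 kcal/mol under the calculated value.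

How long are the changing bonds? For the forming bond on C2 the calculation has a C2-C7 distance of 1.51 Å at the product end of the path and a C2-C7 distance of 1.88 Å at the transition state. The forecast of 1.95 Å for C2-C7 is 0.07 Å longer than the calculated value and counts as a hit.

For the bond that C2 gives up, the optimised structures have a C2-C4 distance of 1.52 Å at the reactant end of the path and a C2-C4 distance of 2.13 Å at the transition state. The forecast of 2.10 Å for C2-C4 is 0.03 Å shorter than the calculated value and counts as a hit.

The ring bond at N3 remains. Here the path carries a C4-N3 distance of 1.34 Å at the product end of the path and a C4-N3 distance of 2.18 Å at the transition state.

How does charge sit on the atoms of the new ring? The bond orders are of Wiberg's kind, in the IAO basis and the charges are IAO charges, at B3LYP-D3(BJ)/def2-SVP. On N3 the calculation has a charge of -0.19 e on N3 at the reactant end of the path and a charge of -0.45 e on N3 at the transition state. On C4 it has a charge of 0.36 e on C4 at the reactant end of the path and a charge of 0.50 e on C4 at the transition state.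

How far has each bond come at the saddle point? The three forming and breaking bonds show a C2-C7 bond order of 0.53, a C4-N3 bond order of 0.24 and a C2-C4 bond order of 0.25. Alongside them stands a C7-N3 bond order of 1.31. C2-C7 stands at 52% of its change in bond order, C2-C4 stands at 75% of its change in bond order, and C4-N3 stands at 18% of its change in bond order. The ring is thus less closed at the transition state than the forecaster expected. Along the path C2-C7 changes before C4-N3, and along the path C2-C4 changes before C4-N3.

What, then, is the shape of the whole event? The path has a single stage. On average the three forming and breaking bonds stand at 48% of their change in bond order at the transition state. The blind forecast that the transition state would be late does not hold: this is a central transition state.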